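`C1C[N+:5]([O-:1])=[CH:4]C1.CCC[C:2]#[N:8]`

The ring in which the bonds change holds five atoms, O1, N5, C4, N8 and C2, and they meet in this reaction: `C1C[N+:5]([O-:1])=[CH:4]C1.CCC[C:2]#[N:8]>>CCC[C:2]1=[N:8][C@@H:4]2CCC[N:5]2[O:1]1`.

The step drawn here, read from left to right, is a 1,3-dipolar cycloaddition of a nitrone to a nitrile.

Partner A is `[O-:1][N+:5]1=[CH:4]CCC1`, which bears O1, C4 and N5, and partner B is `CCC[C:2]#[N:8]`, which bears C2 and N8.

What do the drawn structures demand? In partner A, C4 is doubly bonded to N5, and O1 is bonded to N5. N5 carries a formal positive charge and O1 a formal negative one. In partner B, C2 carries a propyl chain and is triply bonded to N8. The product holds C4-N8 and O1-C2 as new bonds, so two bonds form. C4-N5 drops to a single bond, and N8-C2 ends as a double bond.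

How long are the two new bonds at the transition state? The optimised structure has 2.06 Å for C4-N8 and 1.85 Å for O1-C2 at the transition state. Set beside these stand C4-N8 measuring 1.46 Å at the product end of the path and O1-C2 measuring 1.37 Å.

How far has each new bond come? Here the bond orders are of Wiberg's kind, in the IAO basis and the charges are IAO charges, at B3LYP-D3(BJ)/def2-SVP. In the calculation, C4-N8 stands at 38% of its change in bond order at the transition state, and O1-C2 stands at 43% of its change in bond order. At the transition state, O1-C2 and C4-N8 are about equally far along.

Where between the two ends does this structure lie? The two forming bonds have made 41% of their change in bond order on average at the transition state, and the transition state is central. Along the path the bonds change in one stage.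

Which partner gives electrons as the ring closes? At this point partner A has given up 0.10 e of charge at the transition state, and partner B has taken up 0.10 e of charge at the transition state.

Which pairing of frontier orbitals has the narrower gap? The gap from the HOMO of partner B to the LUMO of partner A at B3LYP-D3(BJ)/def2-SVP, 8.5 eV, is larger than the gap from the HOMO of partner A to the LUMO of partner B at B3LYP-D3(BJ)/def2-SVP, 6.3 eV.

How high is the barrier? Barriers are counted from the separated molecules; unless something else is named they are given in electronic energy, in the gas phase, at ωB97M-V/def2-TZVP//B3LYP-D3(BJ)/def2-SVP. The climb comes out as a 10.6 kcal/mol barrier in electronic energy above the separated molecules at ωB97M-V/def2-TZVP//B3LYP-D3(BJ)/def2-SVP in the gas phase.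

What does it cost to bend each partner into shape, and what does their interaction return? In the calculation, the 20.9 kcal/mol of electronic energy to distort partner A, the 10.3 kcal/mol of electronic energy to distort partner B and the electronic interaction energy of -23.3 kcal/mol between them add up to the barrier of 7.9 kcal/mol in electronic energy above the separated molecules at B3LYP-D3(BJ)/def2-SVP in the gas phase.

Where does the step end? The path closes with a -28.0 kcal/mol reaction energy in electronic energy between the separate, relaxed molecules of the two sides at ωB97M-V/def2-TZVP//B3LYP-D3(BJ)/def2-SVP in the gas phase.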